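The question is how far the barrier of this step differs from level to level on one set of structures.

The bonds to make in `C/[N+:7]([O-:2])=[CH:6]/c1cccc(C#N)c1.N#CC[C:4]#[CH:5]>>C[N:7]1[O:2][C:4](CC#N)=[CH:5][C@H:6]1c1cccc(C#N)c1` are C6-C5 and O2-C4. C6-N7 drops to a single bond, and C5-C4 drops from a triple to a double bond. As drawn, from left to right, this step is a 1,3-dipolar cycloaddition of a nitrone to an alkyne. Read from the drawing, O2 carries the negative formal charge and N7 the positive one. N7 bears a methyl group, and C6 bears a benzene ring with a cyano group on it. C5 is the alkyne carbon that holds a hydrogen, and C4 is the alkyne carbon that bears the cyanomethyl group. So O2 ends up on the substituted alkyne carbon, and the product is a neutral ring of N7, O2, C4, C5 and C6 with its double bond at C5-C4.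

At the saddle point the reacting atoms form a ring of five atoms. That saddle point and the minima on both sides were optimised at B3LYP-D3(BJ)/def2-SVP, and every other level is a single point on those structures. What does each of the other levels do to the barrier? How high does the barrier stand at each level, and what reaction energy comes with it? Here the level is B3LYP-D3(BJ)/def2-SVP in the gas phase, energies are told in electronic energy and a barrier is measured from the separated molecules, save where something else is named.

The levels go one functional after another. To start, set against B3LYP-D3(BJ)/def2-SVP, B3LYP/6-31G(d)//B3LYP-D3(BJ)/def2-SVP raises the barrier, counted from the separated molecules, by 7.7 kcal/mol; both barriers are in electronic energy in the gas phase. Next, set against B3LYP-D3(BJ)/def2-SVP, B3LYP-D3(BJ)/6-31G(d)//B3LYP-D3(BJ)/def2-SVP moves the barrier, counted from the separated molecules, by 0.8 kcal/mol: the two values count as about the same; both barriers are in electronic energy in the gas phase. Then, set against B3LYP-D3(BJ)/def2-SVP, PBE0-D3(BJ)/def2-SVP//B3LYP-D3(BJ)/def2-SVP lowers the barrier, counted from the separated molecules, by 1.4 kcal/mol; both barriers are in electronic energy in the gas phase. After that, set against B3LYP-D3(BJ)/def2-SVP, PBE0-D3(BJ)/def2-TZVP//B3LYP-D3(BJ)/def2-SVP raises the barrier, counted from the separated molecules, by 2.9 kcal/mol; both barriers are in electronic energy in the gas phase. To close, set against B3LYP-D3(BJ)/def2-SVP, ωB97X-D/def2-TZVP//B3LYP-D3(BJ)/def2-SVP raises the barrier, counted from the separated molecules, by 7.1 kcal/mol; both barriers are in electronic energy in the gas phase.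

The barriers themselves come in the same order of levels, opened by the geometry's own. One set of structures, the saddle point and the minima on both sides as optimised at B3LYP-D3(BJ)/def2-SVP, gives a barrier in electronic energy above the separated molecules in the gas phase of 8.4 kcal/mol at B3LYP-D3(BJ)/def2-SVP, 16.1 kcal/mol at B3LYP/6-31G(d), 7.6 kcal/mol at B3LYP-D3(BJ)/6-31G(d), 7.0 kcal/mol at PBE0-D3(BJ)/def2-SVP, 11.3 kcal/mol at PBE0-D3(BJ)/def2-TZVP and 15.5 kcal/mol at ωB97X-D/def2-TZVP.

Now the reaction energies, in that order again. The step from the two reactants to the ring carries a reaction energy of -47.2 kcal/mol at B3LYP-D3(BJ)/def2-SVP in the gas phase, in electronic energy, between the separate, relaxed molecules of the two sides. Next stand a reaction energy of -41.9 kcal/mol at B3LYP/6-31G(d)//B3LYP-D3(BJ)/def2-SVP in the gas phase, in electronic energy, between the separate, relaxed molecules of the two sides and a reaction energy of -48.9 kcal/mol at B3LYP-D3(BJ)/6-31G(d)//B3LYP-D3(BJ)/def2-SVP in the gas phase, in electronic energy, between the separate, relaxed molecules of the two sides. Then come a reaction energy of -54.8 kcal/mol at PBE0-D3(BJ)/def2-SVP//B3LYP-D3(BJ)/def2-SVP in the gas phase, in electronic energy, between the separate, relaxed molecules of the two sides and a reaction energy of -50.1 kcal/mol at PBE0-D3(BJ)/def2-TZVP//B3LYP-D3(BJ)/def2-SVP in the gas phase, in electronic energy, between the separate, relaxed molecules of the two sides. The series closes with a reaction energy of -47.8 kcal/mol at ωB97X-D/def2-TZVP//B3LYP-D3(BJ)/def2-SVP in the gas phase, in electronic energy, between the separate, relaxed molecules of the two sides.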